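`c1coc(/[CH:5]=[CH:3]/[CH2:9][O:2][CH:6]=[CH2:7])n1`

C7-C5 forms in `c1coc(/[CH:5]=[CH:3]/[CH2:9][O:2][CH:6]=[CH2:7])n1>>c1coc([C@H:5]([CH2:7][CH:6]=[O:2])[CH:3]=[CH2:9])n1`. O2-C9 breaks in the same step.

The step drawn here, read from left to right, is a Claisen-type [3,3]-sigmatropic rearrangement of an allyl vinyl or allyl aryl ether, sulfide or amine.

What is the reactant? It is an ether. O2 joins C6 to C9; C6 carries one hydrogen and is double-bonded to the methylene end C7. The methylene carbon C9 is bonded to C3, and C3 is double-bonded to C5, with C9 and the oxazole ring trans across that double bond. C5 carries one hydrogen and the five-membered oxazole ring, attached through the ring carbon that lies between the ring oxygen and the ring nitrogen.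

What is the product? It is an aldehyde. C6-O2 rises to a double bond, and C7-C6 drops to a single bond. C9-C3 rises to a double bond, giving a vinyl group with C9 as its methylene end, and C3-C5 drops to a single bond. C5 is a stereocentre, bearing hydrogen, the oxazole ring, C3 and C7.

What do the reacting atoms form at the saddle point? They form a ring of six atoms, a chair.

The zero of every barrier is the reactant at its lowest located minimum; the barriers told here are electronic energies, all at B3LYP-D3(BJ)/def2-SVP; nothing was optimised in a solvent model: the gas-phase geometries are kept, and the energy in such a model is computed on them as they are.

In the gas phase this step's barrier is 29.0 kcal/mol; in a conductor-like polarizable continuum model of toluene it is 28.4 kcal/mol, a shift of -0.6 kcal/mol with the change of medium.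

With 2,229 steps of this class counted, eight of ten shifts lie from -1.1 kcal/mol to -0.1 kcal/mol, around a median of -0.6 kcal/mol; this step, itself counted, lies within that span.

As for a further step of this class, the estimate of the barrier in the conductor-like model of toluene is the value in the gas phase less 0.6 kcal/mol; the margin that goes with the estimate is 0.5 kcal/mol (so far does the span reach from its median); the margin is as wide as the shift scatters in the class and says nothing of a model's accuracy; the margin of this class is larger than half of its median shift (0.5 kcal/mol against 0.6 kcal/mol): in eight of ten counted steps the barrier shifts the same way, by -1.1 kcal/mol at one end and -0.1 kcal/mol at the other.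

Put to this step, the rule gives 29.0 kcal/mol less 0.6 kcal/mol, or 28.4 kcal/mol: to the tenth the barrier computed in the conductor-like model of toluene; had nothing been taken off, 0.6 kcal/mol would lie between the two.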